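`CCO[C:7]1=[CH:9][CH:3]=[CH:8][C:4](C)(C)[S:2]1>>CCO[C:7](/[CH:9]=[CH:3]\[CH:8]=[C:4](C)C)=[S:2]`

`C[C:4]1(C)[CH:8]=[CH:3][CH:9]=[C:7](CC#N)[S:2]1>>C[C:4](C)=[CH:8]/[CH:3]=[CH:9]\[C:7](CC#N)=[S:2]`

As drawn, from left to right, either reaction is a six-electron ring opening of a 2H-thiopyran, in which the bond from sulfur to the saturated ring carbon breaks, to an open-chain thiocarbonyl compound with a cis middle double bond.

Both the ethoxy member and the cyanomethyl member start from a six-membered ring of one sulfur atom and five carbon atoms. The ring runs S2, C4, C8, C3, C9, C7 and back to S2, with C8-C3 and C9-C7 drawn as double bonds. C4 is the saturated ring carbon and carries two methyl groups in both reactants. The bond changes are the same in both reactions. S2-C4 breaks, and no bond forms between atoms that were previously apart. S2-C7 rises to a double bond, C4-C8 rises to a double bond and C3-C9 rises to a double bond; C8-C3 drops to a single bond and C9-C7 drops to a single bond. The one group that differs stands on C7: an ethoxy group, attached through its oxygen, in the ethoxy member, and a cyanomethyl group, attached through its methylene carbon, in the cyanomethyl member. C7 is directly bonded to S2, one end of the breaking bond, and it keeps this group throughout. In each product, C7 is the thiocarbonyl carbon with S2 as a terminal sulfur atom, and the chain runs on through C9, C3 and C8 to C4, which bears the two methyl groups at its end.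

Electronic energy and the gas phase apply to every barrier here; one set of geometries, from B3LYP-D3(BJ)/def2-SVP, serves both levels; for either member a barrier is the height above the reactant at its lowest located minimum; no lower barrier is named where the two lie within 1.0 kcal/mol. At M06-2X/def2-TZVP one finds a barrier of 24.4 kcal/mol for the ethoxy member and of 30.8 kcal/mol for the cyanomethyl member, a gap of 6.4 kcal/mol with the ethoxy member as the lower. At ωB97M-V/def2-TZVP the barrier is 25.4 kcal/mol for the ethoxy member and 32.0 kcal/mol for the cyanomethyl member; the gap is 6.6 kcal/mol, and the lower barrier is the ethoxy member's. Set against M06-2X/def2-TZVP, ωB97M-V/def2-TZVP moves the ethoxy member's barrier by +1.0 kcal/mol and the cyanomethyl member's by +1.2 kcal/mol; taken as the cyanomethyl member's barrier less the ethoxy member's, the gap is +6.4 kcal/mol at M06-2X/def2-TZVP and +6.6 kcal/mol at ωB97M-V/def2-TZVP, a move of 0.2 kcal/mol. Among 263 counted pairs that 242 reactions of the class form, a single barrier moves by a median of 1.2 kcal/mol, the gap of a pair by a median of 0.2 kcal/mol, signs left aside; eight of ten gaps stay within 0.4 kcal/mol; the order that is called at M06-2X/def2-TZVP, in 154 pairs, stands at ωB97M-V/def2-TZVP in 148, is turned round in none and is too close to call in 6; this pair is among those counted. When a further pair of the class is taken up, the gap at M06-2X/def2-TZVP carries over to ωB97M-V/def2-TZVP as it is, within 0.4 kcal/mol in eight cases of ten; a single barrier is another matter: its median move, 1.2 kcal/mol, is at least twice the gap's, 0.2 kcal/mol; these numbers are on the change of level alone, not on how true either level is. The gap of this pair moves by 0.2 kcal/mol, which lies within the 0.4 kcal/mol that covers eight cases of ten; and the order stands: the lower barrier is the ethoxy member's at M06-2X/def2-TZVP and at ωB97M-V/def2-TZVP.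

How often such an estimate holds was counted on some computed cases of the class; for further cases it may hold less often.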